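A methyl ester group lies one methylene carbon away from the nitrogen of the nitrone, and a difluoroethyl group sits on the inner carbon of the terminal alkyne, in the step drawn as `COC(=O)C[N+:3](=[CH2:2])[O-:6].FC(F)C[C:9]#[CH:4]>>COC(=O)C[N:3]1[CH2:2][C:9](CC(F)F)=[CH:4][O:6]1`. The step drawn here, read from left to right, is a 1,3-dipolar cycloaddition of a nitrone to an alkyne. Two molecules stand on the left side. In the nitrone, N3 carries a formal positive charge and O6 a formal negative charge, and C2 is a methylene end, joined to N3 by a double bond. In the alkyne, C4 is the terminal carbon with its one hydrogen, C9 is the inner carbon that bears the difluoroethyl group, and a triple bond joins the two. One neutral molecule stands on the right side, and N3, C2, C9, C4 and O6 make up its five-membered ring. Two bonds form: C2-C9 joins the methylene end of the nitrone to the substituted alkyne carbon, and O6-C4 joins the oxygen to the terminal alkyne carbon. As drawn, no pair of atoms loses its bond altogether. C2-N3 drops to a single bond, which makes C2 a saturated ring carbon. C9-C4, a triple bond on the left side, is a double bond in the ring. The formal charges on N3 and O6 are gone on the right side. A single level serves throughout, B3LYP-D3(BJ)/def2-SVP in the gas phase, for geometries and harmonic frequencies too; a reaction energy here is the product side's energy less the reactant side's, taken between the separate, relaxed molecules of the two sides; throughout this class two molecules become one. The correction of this step is +4.8 kcal/mol: its reaction energy is -57.3 kcal/mol in electronic energy and -52.5 kcal/mol with zero-point energy. Zero-point energy is what vibrations hold even at absolute zero; one molecule made from two has more vibrations than the two had together. Taking every class together, over 22,029 computed steps in which two molecules become one, none larger than 28 non-hydrogen atoms, the correction has a median of +4.5 kcal/mol, and four in five lie between +3.4 kcal/mol and +5.6 kcal/mol; so a step of no known class is estimated by its electronic reaction energy plus 4.5 kcal/mol, with 1.1 kcal/mol as the margin. That margin comes from the classes counted, most of them cycloadditions, and holds less often outside them. Narrowed to this class (424 counted steps) the median correction is +3.9 kcal/mol and four in five fall between +3.3 kcal/mol and +4.3 kcal/mol; this step's own correction lies over that range. For a further step of the class: add 3.9 kcal/mol to its electronic reaction energy to obtain the one with zero-point energy; margin 0.6 kcal/mol, that range's farthest reach from its median; what the margin covers is the correction's spread, not the error of a reaction energy. Here the rule by the count of molecules yields -52.8 kcal/mol and the calculation -52.5 kcal/mol: a gap of 0.3 kcal/mol, inside that rule's margin of 1.1 kcal/mol. Worked with the class's median, -57.3 kcal/mol plus 3.9 kcal/mol comes to -53.4 kcal/mol, 0.9 kcal/mol from the computed -52.5 kcal/mol, outside the class's margin of 0.6 kcal/mol; here the coarser rule comes nearer.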